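The propanoyl member: `CCC(=O)[C:3]1=[C:4](c2ccccc2)[O:5][C:10](=[O:8])[C:2]1=[O:6]>>CCC(=O)[C:3]([C:4](c1ccccc1)=[O:5])=[C:2]=[O:6].[C-:10]#[O+:8]`

The 1,3-dioxolan-2-yl member: `c1ccc([C:4]2=[C:3](C3OCCO3)[C:2](=[O:6])[C:10](=[O:8])[O:5]2)cc1>>[O+:8]#[C-:10].c1ccc([C:4](=[O:5])[C:3](C2OCCO2)=[C:2]=[O:6])cc1`

The pair shown is made of two reactions of a single class: from left to right as drawn, a loss of carbon monoxide from a furan-2,3-dione to an alpha-oxoketene each time.

Same in both members: the left-hand side is one molecule, a five-membered ring of C2, C3, C4, O5 and C10, with a phenyl group on C4. C2 carries O6 and C10 carries O8, each by a double bond, and C3-C4 is the double bond of the ring. The right-hand side is two molecules: carbon monoxide, made up of C10 and O8, and an open-chain alpha-oxoketene.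

Gone on the right are two bonds, O5-C10 and C10-C2, and the ring with them. No new bond joins atoms that are unbonded on the left; the changes lie between atoms already joined. C4-O5 rises to a double bond, C2-C3 rises to a double bond, and C3-C4 drops to a single bond. C10-O8 is drawn as a triple bond on the right. In the alpha-oxoketene, C3 is doubly bonded to C2 and singly bonded to C4, the carbonyl carbon that bears the phenyl group.

The one group that differs is the one on C3. In the propanoyl member it is a three-carbon acyl chain, bonded through its carbonyl carbon. In the 1,3-dioxolan-2-yl member it is a saturated five-membered ring with two oxygens, bonded through the carbon between them. On both sides of each reaction the group stands on C3, an atom whose bonds to C2 and C4 change. C3 is also next to C2, one end of the broken C10-C2; O5-C10 lies beyond C4.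

Reactants and products keep the structures optimised at B3LYP-D3(BJ)/def2-SVP, where their harmonic frequencies are computed as well; one definition serves both members: right-hand side less left-hand side, taken between the separate, relaxed molecules of the two sides; what is compared throughout is the reaction energy at B3LYP-D3(BJ)/def2-SVP in the gas phase; a difference of 1.0 kcal/mol or less is too close to call; above that, the lower reaction energy is the more negative or less positive one; a molecule's zero-point-corrected energy takes in, beside the electronic energy, the energy that its harmonic vibrations keep at absolute zero. In electronic energy the reaction energy of the propanoyl member is 21.9 kcal/mol and that of the 1,3-dioxolan-2-yl member 23.4 kcal/mol; the difference comes to 1.5 kcal/mol, and the lower value belongs to the propanoyl member. For the reaction energy in the zero-point-corrected energy the calculation returns 17.6 kcal/mol for the propanoyl member and 19.0 kcal/mol for the 1,3-dioxolan-2-yl member; the two differ by 1.4 kcal/mol, with the propanoyl member the lower. The 1,3-dioxolan-2-yl member's reaction energy less the propanoyl member's equals the energy of an exchange on paper, in which the 1,3-dioxolan-2-yl member's reaction runs forwards and the propanoyl member's backwards. The shifts from electronic energy to the zero-point-corrected energy are -4.3 kcal/mol (the propanoyl member) and -4.4 kcal/mol (the 1,3-dioxolan-2-yl member); the difference was +1.5 kcal/mol and becomes +1.4 kcal/mol: a change of 0.1 kcal/mol. For 341 pairs from 235 reactions of the class, the median shift of a reaction energy is 4.3 kcal/mol in size, the median change of a difference 0.1 kcal/mol; eight in ten differences change by 0.2 kcal/mol or less; ranking is possible in electronic energy for 196 pairs: in the zero-point-corrected energy the ranking comes out the same in 193, opposite in none, too close to call in 3; this pair is part of that count. If the pair is a new one of this class, take the difference as it stands in electronic energy and use that value in the zero-point-corrected energy: eight pairs out of ten stay within 0.2 kcal/mol; in 193 of the 196 ranked pairs the lower member stays the same; one reaction energy alone shifts by 4.3 kcal/mol in the median, at least double the 0.1 kcal/mol of a difference; the accuracy of the harmonic treatment is not what these counts test. This pair's own difference changes by 0.1 kcal/mol between the two settings, within the rule's 0.2 kcal/mol; and the propanoyl member keeps the lower reaction energy from electronic energy to the zero-point-corrected energy.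

How often such an estimate holds was counted on some computed cases of the class; for further cases it may hold less often.

B3LYP-D3(BJ)/def2-SVP puts the electronic reaction energies too high: on the same geometries ωB97M-V/def2-TZVP gives +11.0 kcal/mol for the propanoyl member and +15.3 kcal/mol for the 1,3-dioxolan-2-yl member.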